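Problem. Take the reaction `C[CH:5]=[N+:9]=[CH-:6].O1[CH2:1][CH2:2]1>>C[CH:5]1[N:9]=[CH:6][CH2:2]O[CH2:1]1`, in which a three-atom unit running over C5, N9 and C6 meets a three-membered ring ether. How high is the barrier, and which of the two new carbon-carbon bonds is further along at the transition state?

The energies are electronic energies at B3LYP-D3/TZVP in the gas phase, each side as the set optimised it, each molecule on its own: the energies and the saddle point come from the RGD1 data set, which assigned the saddle point to this reaction with a trained classifier and reports no path followed from it at a DFT level. Ours are the bond orders (Wiberg, IAO basis) and the IAO charges, at B3LYP-D3(BJ)/def2-SVP on the set's geometries.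

Solution. Begin with the drawn structures. In the reactants C1 and C2 are bonded to each other and both to the ring oxygen. In the product each of them keeps its oxygen, while C1 is bonded to C5 and C2 to C6. So C5-C1 forms, C2-C6 forms and C1-C2 breaks, and a six-membered ring results. The reacting atoms C1, C2, C6, N9 and C5 make up a ring of five at the saddle point.

How much would this cost? The forecaster reasoned that the carbon-carbon bond is the strong bond of the small ring. It reasoned that the saddle point would carry much of the price of cleaving it, and that the two incipient bonds would repay only part. The forecaster therefore expected a barrier above that of an ordinary dipolar cycloaddition to an alkene. It also expected C1-C2 to be stretched beyond a normal single bond but not broken, with C2-C6 at a usual forming distance.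

For the climb the calculation gives a barrier of 48.3 kcal/mol above the separate reactants. On that height: the blind forecast of 42.0 kcal/mol for the barrier was 6.3 kcal/mol too low. For the overall balance the calculation gives a reaction energy that comes to -71.9 kcal/mol. The way back faces a 120.2 kcal/mol reverse barrier above the product.

Now the geometry. The calculated saddle point shows 2.31 Å for C2-C6 and 2.22 Å for C5-C1 and 1.80 Å for C1-C2 at the transition state. On the forming bond: the forecast of 2.20 Å for C2-C6 was 0.11 Å too short, which counts as a hit. On the breaking bond: the forecast of 2.05 Å for C1-C2 was 0.25 Å too long.

The bond orders speak to the second question: C2-C6 has made 34% of its change in bond order, and C5-C1 has made 37% of its change in bond order.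

Answer: a barrier of 48.3 kcal/mol above the separate reactants at B3LYP-D3/TZVP; C5-C1 and C2-C6 equally far along at the transition state.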